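Which bonds get made and broken in `N#Cc1cccc(-c2ccc(-[c:6]3[n:3][s:5][c:4](=O)[o:8]3)o2)c1>>N#Cc1cccc(-c2ccc([C:6]#[N+:3][S-:5])o2)c1.O=[C:4]=[O:8]`?

The step drawn here, read from left to right, is a loss of carbon dioxide from a 1,3,4-oxathiazol-2-one to a nitrile sulfide.

The reactant is one neutral molecule: a five-membered heterocycle bearing a furan ring, with the far side of the furan bearing a phenyl ring, and a cyano group meta to the furan link on that phenyl ring. The heterocycle's atoms are C6, N3, S5, C4 and O8. Two bonds break: C6-O8 and S5-C4. Both lie inside the heterocycle, and cutting the pair opens it into two fragments. No atoms that stand apart in the reactant get a new bond to each other. C4 carries a carbonyl oxygen outside the ring, and O8 stays with C4 in the smaller fragment's drawing as the second oxygen. That fragment is carbon dioxide, a linear triatomic molecule with C4 at its centre, and C4-O8 rises to a double bond. The other product is the furan-phenyl molecule, now ending in a three-atom chain in place of the heterocycle. C6 keeps its link to the furan carbon and, on the product side, is drawn with a triple bond in C6-N3. N3 carries a formal plus charge. S5, at the open end of the chain, carries a formal minus charge, and with S5-C4 gone it is a terminal atom. The two formal charges on this product cancel, and it is neutral overall, as is carbon dioxide.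

A reaction energy here is the product side's energy less the reactant side's, taken between the separate, relaxed molecules of the two sides; the class is one in which one molecule becomes two; energies, geometries and harmonic frequencies alike come from B3LYP-D3(BJ)/def2-SVP, gas phase; 298.15 K, every species an ideal gas at 1 atm.

The correction of this step is -13.9 kcal/mol: its reaction energy is 13.3 kcal/mol in electronic energy and -0.6 kcal/mol in free energy.

By itself the entropy term is -12.6 kcal/mol: each of the two products has translation and rotation of its own, where the one reactant had a single share; the remaining -1.3 kcal/mol of the correction comes from zero-point energy and thermal enthalpy.

Across all classes, over 8,144 computed steps in which one molecule becomes two (none larger than 24 non-hydrogen atoms), the middle one of the corrections is -15.1 kcal/mol; four in five stay between -17.1 kcal/mol and -13.3 kcal/mol; without a class to go by, the estimate is the electronic reaction energy less 15.1 kcal/mol, give or take 2.0 kcal/mol. That margin comes from the steps counted, most of which lose a small molecule, and does not hold for every class: many steps that split a molecule take off about 18 kcal/mol.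

Counting this class alone, 261 steps give a median correction of -14.0 kcal/mol, four in five between -14.4 kcal/mol and -13.8 kcal/mol; this step's own correction lies inside that range.

The class's rule gives a further step's reaction energy in free energy as its electronic reaction energy less 14.0 kcal/mol, give or take 0.4 kcal/mol (how far that range reaches from its median); it is the correction's spread that the margin measures: how accurate the reaction energy is at this level is another matter.

For this step the coarser estimate is -1.8 kcal/mol, the computed value -0.6 kcal/mol: 1.2 kcal/mol away, inside the coarser rule's margin of 2.0 kcal/mol.

The class's rule yields 13.3 kcal/mol less 14.0 kcal/mol, that is -0.7 kcal/mol, and leaves 0.1 kcal/mol to the computed -0.6 kcal/mol: inside the class's margin of 0.4 kcal/mol; on this step the class's rule is the closer of the two. On the same geometries ωB97M-V/def2-TZVP gives this step an electronic reaction energy of +22.2 kcal/mol. In free energy that makes +8.3 kcal/mol, so the sign there depends on the level.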